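`CC/[CH:2]=[N+:5](/C)[O-:4].CO[CH:7]=[CH2:8]`

You asked: when only the group on C7 changes in this reaction, what else changes along with the barrier?

Which single quantity goes along with the barrier across all six members? We will get there patiently, and we start with a drawing, not with energies. Take the methoxy member in full: `CC/[CH:2]=[N+:5](/C)[O-:4].CO[CH:7]=[CH2:8]>>CC[C@H:2]1[N:5](C)[O:4][C@H:7](OC)[CH2:8]1`. Read it atom by atom. One partner stays the same in all six members: `CC/[CH:2]=[N+:5](/C)[O-:4]`. In it, C2 is double-bonded to N5, N5 bears a positive charge and a methyl group, O4 bears a negative charge, and C2 bears an ethyl group. The other partner is an alkene whose two carbons are C7 and C8, and C8 is a bare methylene end.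

Now join them as drawn. The three-atom unit C2, N5, O4 meets the two-atom unit C8, C7, and its two outer atoms each take up one alkene carbon. Two bonds form: C2-C8 and O4-C7. C2-N5 drops to a single bond, and C8-C7 drops to a single bond. Count the atoms of the product and you find a five-membered ring: C2, C8, C7, O4, N5. All six products are drawn with this ring and this same joining, with O4 on the carbon that bears the group and C2 on the methylene end.

What differs sits in one place only, on C7, directly on an atom that takes up a new bond. Here are the six alkenes: methoxy `C=COC`, trifluoromethyl `C=CC(F)(F)F`, nitro `C=C[N+](=O)[O-]`, methylseleno `C=C[Se]C`, methyl `C=CC` and trifluoroacetyl `C=CC(=O)C(F)(F)F`.

Sort them by the atom bonded to C7. The methyl, trifluoromethyl and trifluoroacetyl groups put a carbon there. The other three put oxygen (methoxy), selenium (methylseleno) or nitrogen (nitro) there. The methoxy and methylseleno groups each link C7 to a methyl group through a single atom. The nitro and trifluoroacetyl groups each hold a double bond to oxygen on the atom next to C7. Three fluorines stand on the atom bonded to C7 in the trifluoromethyl group, and on the carbon next to the carbonyl in the trifluoroacetyl group. These groupings come from the drawings alone, and they say nothing yet on energy.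

So now to energies. One convention holds for everything that comes: the level is ωB97M-V/def2-TZVP//B3LYP-D3(BJ)/def2-SVP in the gas phase, the energies are given in electronic energy and a barrier is counted from the separated molecules, unless something else is named. Each member's transition state is the endo one; the exo paths are not compared here. How high is the barrier for each group on C7? In the calculation, in rising order of the barrier in electronic energy above the separated molecules at ωB97M-V/def2-TZVP//B3LYP-D3(BJ)/def2-SVP in the gas phase: the trifluoroacetyl member, 5.2 kcal/mol; the nitro member, 8.6 kcal/mol; the trifluoromethyl member, 12.1 kcal/mol; the methylseleno member, 13.7 kcal/mol, and the methoxy member, 14.0 kcal/mol, about the same; the methyl member, 15.3 kcal/mol. The span to keep in mind is a range of 10.1 kcal/mol between the lowest and the highest value of the barrier in electronic energy above the separated molecules at ωB97M-V/def2-TZVP//B3LYP-D3(BJ)/def2-SVP in the gas phase in the series. Where do the three members with carbon on C7 stand in that order, and where do the two with a double bond to oxygen next to C7 stand? Look for yourself, and keep that order beside you: each list from here on is to be read against it, one quantity at a time.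

Begin with the whole reaction, from the separate molecules to the ring. From the calculation, in rising order of the reaction energy in electronic energy between the separate, relaxed molecules of the two sides at ωB97M-V/def2-TZVP//B3LYP-D3(BJ)/def2-SVP in the gas phase: the nitro member, -37.8 kcal/mol, and the methoxy member, -36.9 kcal/mol, about the same; the methyl member, -34.7 kcal/mol, and the trifluoromethyl member, -34.4 kcal/mol, about the same; the methylseleno member, -33.2 kcal/mol; the trifluoroacetyl member, -30.9 kcal/mol. Does the reaction energy go along with the barrier here?

Among the six members, in seven of the twelve pairs that differ in both, the lower barrier in electronic energy above the separated molecules at ωB97M-V/def2-TZVP//B3LYP-D3(BJ)/def2-SVP in the gas phase goes with the higher reaction energy between the separate, relaxed molecules of the two sides, in the other five with the lower: the two do not go one way together; in two further pairs the barrier differs though the reaction energy does not.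

Now turn to the transition state itself. Take the new bond at the methylene end. How long is C2-C8 at that point? In the optimised structures, in rising order of the length of C2-C8 at the transition state: the trifluoroacetyl member, 2.00 Å; the nitro member, 2.04 Å; the methylseleno member, 2.10 Å, and the methoxy member, 2.13 Å, and the trifluoromethyl member, 2.13 Å, about the same; the methyl member, 2.17 Å. Does the C2-C8 distance go along with the barrier?

Among the six members, in every pair that differs in both, the lower barrier in electronic energy above the separated molecules at ωB97M-V/def2-TZVP//B3LYP-D3(BJ)/def2-SVP in the gas phase goes with the shorter C2-C8 distance at the transition state; in two further pairs the barrier differs though that distance does not.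

The other new bond stands at C7, the carbon that bears the group. How long is O4-C7 at the same point? In rising order of the length of O4-C7 at the transition state: the trifluoromethyl member, 2.15 Å, and the methyl member, 2.16 Å, about the same; the methylseleno member, 2.20 Å; the methoxy member, 2.24 Å, and the nitro member, 2.24 Å, about the same; the trifluoroacetyl member, 2.40 Å. Does the O4-C7 distance go along with the barrier?

Among the six members, in ten of the twelve pairs that differ in both, the lower barrier in electronic energy above the separated molecules at ωB97M-V/def2-TZVP//B3LYP-D3(BJ)/def2-SVP in the gas phase goes with the longer O4-C7 distance at the transition state, in the other two with the shorter; in two further pairs the barrier differs though that distance does not.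

For a second view of the transition state, bond orders are Wiberg bond orders in the IAO basis, at B3LYP-D3(BJ)/def2-SVP. Where on the path does the transition state stand? The transition state is early in all six members. Then how far has C2-C8 come in each member? C2-C8 stands at 42% of its change in bond order at the transition state of the methoxy member, C2-C8 stands at 42% of its change in bond order at the transition state of the trifluoromethyl member, and C2-C8 stands at 47% of its change in bond order at the transition state of the nitro member. Of the other three, C2-C8 stands at 45% of its change in bond order at the transition state of the methylseleno member, C2-C8 stands at 41% of its change in bond order at the transition state of the methyl member, and C2-C8 stands at 50% of its change in bond order at the transition state of the trifluoroacetyl member. Ask the same of O4-C7, and read the two lists side by side. In rising order of the share of its change in bond order that O4-C7 has made at the transition state: the trifluoroacetyl member, 20%, and the nitro member, 24%, about the same; the methoxy member, 30%, and the methylseleno member, 33%, and the trifluoromethyl member, 33%, and the methyl member, 35%, about the same. In the nitro and trifluoroacetyl members, which of the two new bonds has come further? At the transition state of the nitro member, C2-C8 is further along than O4-C7, and at the transition state of the trifluoroacetyl member, O4-C7 is less advanced than C2-C8.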